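`[Rh+2:4]<-1<-2<-3<-4([O:5]C(=[O:6])C(C)(C)C)(<-[n:3]5c(ccc(n5)N5CCC(CC5)O)-c5[cH:1]c(C)ccc5)<-[cH]5[cH]1[cH-]2[cH]3[cH]54`

A: The organic partner is an aryl ring carrying a methyl group, attached to a pyridazine whose N3 sits on Rh4. C1 lies between the pyridazine link and the methyl, and the pyridazine also carries a piperidine ring with a hydroxy group. Here is the step: `[Rh+2:4]<-1<-2<-3<-4([O:5]C(=[O:6])C(C)(C)C)(<-[n:3]5c(ccc(n5)N5CCC(CC5)O)-c5[cH:1]c(C)ccc5)<-[cH]5[cH]1[cH-]2[cH]3[cH]54>>[Rh+2:4]1<-2<-3<-4<-5(<-[n:3]6nc(N7CCC(CC7)O)ccc6-c6[c:1]1c(C)ccc6)(<-[cH]1[cH]2[cH]3[cH]4[cH-]51)<-[O:5]=C(C(C)(C)C)[OH:6]`

B: The source of coordinates and energies is the neural network potential OrbMol v2. What else sits on Rh4?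

A: The ligands of Rh4 at the start include cyclopentadienyl and pivalate. At the start C1 touches Rh4, though no bond is drawn. The whole is a cation with one charge, treated without a counterion.

B: And what happens to them?

A: The step is a carbon-hydrogen cleavage at rhodium in which a bound carboxylate takes the hydrogen. As drawn, Rh4-C1 and H1-O6 form, and C1-H1 breaks. The start is the form with one carboxylate arm free, and the cost of reaching it from the chelate is left out.

B: The forecaster saw the drawing, the type of step and a note on the start, and no number. It judged the start well advanced, with N3 holding the aryl ring on the cationic metal and much of the cost of bringing it there already paid, so that the step looked mainly like a proton shift to O6 while O5 stayed on the metal. It reasoned that strongly basic pivalate and a held C1-H1 bond acidified by the positive charge pointed to a modest barrier, with the methyl beside C1 adding a little crowding and the amino group on the pyridazine doing little. It weighed the new metal-aryl and oxygen-hydrogen bonds against the weaker hold of the neutral acid through its carbonyl oxygen and the lost side-on contact, and settled on a mildly downhill step. For the saddle point it pictured Rh4-C1 almost a full bond, with C1-H1 clearly stretched and the hydrogen about midway but still nearer carbon.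

A: How did the bonds travel in the calculation?

B: At the outset C1-H1 is 1.09 Å, at the top 1.28 Å. The guess for C1-H1 at the saddle point, 1.35 Å, was 0.07 Å too long. Rh4-C1 passes from 2.43 Å through 2.19 Å at the top to 2.03 Å. On Rh4-C1 in the transition state the forecaster named 2.17 Å, which is 0.02 Å too short. H1-O6 runs from 1.39 Å at the top to 0.98 Å at the finish. The angle C1-H1-O6 is 166° at the top. Rh4-O5 moves from 2.02 Å through 2.06 Å at the top to 2.13 Å. The angle O5-Rh4-C1 is 100° at the top. The angle N3-Rh4-C1 moves from 77° at the top to 79° at the finish.

A: And the energies?

B: OrbMol v2 approximates ωB97M-V/def2-TZVPD, and a small network taught at that level on like steps corrected its electronic energies. Zero-point energy is left out of the electronic energies, while a hydrogen moves in this step. Energies are gas-phase electronic energy, measured from the starting minimum. The calculation gives a 4.0 kcal/mol barrier. The path was followed from one initial conformer. For the barrier the forecast stood at 10.0 kcal/mol, 6.0 kcal/mol too high. The end lies 14.1 kcal/mol below the start. The finish then faces an activation barrier of 18.1 kcal/mol for the way back. For the end minus the start the forecast stood at -4.0 kcal/mol, 10.1 kcal/mol too high.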